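What sits on the reacting atoms in `c12c([nH]c3cc(CCCCn4cccc4)c(OC[CH:5]=[CH2:1])[c:7]c13)cc(-c1ccccc1Cl)c1C(NC(=O)c12)=O>>c1(c(cccc1)-c1c2C(=O)NC(=O)c2c2c(c1)[nH]c1cc(CCCCn3cccc3)c3[c:7](c12)[C@@H:5]([CH2:1])CO3)Cl`? C7 is drawn as a ring carbon with an unpaired electron. Its neighbours are the ring carbon bearing the allyloxy oxygen and a ring-fusion carbon. C5 is the inner alkene carbon of the allyl group, and C1 is its terminal methylene. Which bonds must change? C5-C7 forms, and C1-C5 becomes single. In the product C1 is drawn as a methylene radical. The reaction is a five-membered ring closure by an aryl radical onto an allyl group.

What could one foresee from the drawing alone? The forecaster reasoned that the in-plane radical orbital would be very reactive. It expected the new bond between an aromatic and an alkyl carbon to make the step strongly exothermic. The forecaster expected an early transition state. Rotating the allyl group into place should be the main cost. The forecaster argued that the new ring would meet the imide carbonyl oxygen in the bay beside C7, and that this should add to the barrier. The forecaster reasoned that an early transition state would keep the forming bond long, while the short tether should limit that length.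

A sceptic wants the geometry tested. How far apart are the two carbons at the saddle point? The optimised structure has a C5-C7 length of 2.34 Å at the saddle. The forecast of 2.30 Å for C5-C7 is 0.04 Å shorter than the calculated value. For comparison, the product has a C5-C7 separation of 1.53 Å in the path's last minimum. And the alkene bond? The three structures show a C1-C5 length of 1.32 Å at the start of the path, C1-C5 measuring 1.34 Å in the transition structure and C1-C5 measuring 1.49 Å at the end of the path.

Lengths give no height, so the terms of the energy come next: the measure is gas-phase electronic energy, from the starting minimum. Energies and geometries were computed with a neural network potential, OrbMol v2. How high is the climb? The computed step has a 2.9 kcal/mol barrier. The blind guess of 6.5 kcal/mol for the barrier lies 3.6 kcal/mol over the calculated value. Where does the step finish? The computation shows a -32.4 kcal/mol reaction energy, from the first minimum to the last. The barrier is that of a single starting conformer. The potential imitates ωB97M-V with def2-TZVPD.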